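`C/[CH:2]=[S+:8]/[O-:1].CC(C)(C)[C:7]#[CH:5]`

C2-C7 and O1-C5 are the two bonds that have to be made, and each joins an atom of one molecule to an atom of the other in `C/[CH:2]=[S+:8]/[O-:1].CC(C)(C)[C:7]#[CH:5]>>CC(C)(C)[C:7]1=[CH:5][O:1][S:8][C@@H:2]1C`. The step drawn here, read from left to right, is a 1,3-dipolar cycloaddition of a sulfine (a thiocarbonyl oxide) to an alkyne.

The sulfine, `C/[CH:2]=[S+:8]/[O-:1]`, has a reacting core of three atoms: C2, S8 and O1. C2 is doubly bonded to S8, and S8 is singly bonded to O1, with the formal positive charge drawn on S8 and the formal negative charge on O1. C2 carries a methyl group and one hydrogen, while S8 and O1 carry no further group. The alkyne, `[CH:5]#[C:7]C(C)(C)C`, brings the carbon-carbon triple bond C7-C5. C5 is the terminal carbon and bears one hydrogen. C7 bears a tert-butyl group, so a quaternary carbon stands directly next to this reacting atom.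

The new bond C2-C7 forms between the methyl-bearing carbon of the sulfine and the tert-butyl-bearing carbon of the alkyne. The new bond O1-C5 forms between the oxygen of the sulfine and the hydrogen-bearing end of the alkyne. C2-S8 drops to a single bond. C7-C5 drops to a double bond. S8-O1 is drawn as a single bond on both sides of the arrow. Every pair of atoms bonded at the start stays bonded at the end, no atom leaves, and no hydrogen moves from one atom to another.

The product, `C[C@H:2]1[S:8][O:1][CH:5]=[C:7]1C(C)(C)C`, is a neutral ring of five atoms, which run in the sequence C2, S8, O1, C5, C7 and back to C2. The formal charges of the sulfine have no counterpart in this drawing. Sulfur and oxygen now stand next to each other within the ring, S8 bonded to C2 and O1 bonded to C5. C5 keeps its hydrogen and C7 keeps its tert-butyl group. The methyl group on C2 and the tert-butyl group on C7 therefore sit on neighbouring ring atoms. C2 now carries four different substituents, namely the methyl group, a hydrogen, S8 and C7, and it is drawn as a stereocentre of one configuration.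

At B3LYP-D3(BJ)/def2-SVP in the gas phase: electronic energies, counted from the complex of the two partners; a bond's progress is the share made of its change in Wiberg bond order between the path's two ends. This step's barrier is 22.1 kcal/mol and its reaction energy -53.8 kcal/mol. The saddle point has C2-C7 at 2.38 Å (bond order 0.31) and O1-C5 at 2.03 Å (bond order 0.35). At the saddle point the two forming bonds have come 31% of their way on the mean; its class, 405 steps computed alike, has a median of 30%, with eight of ten from 28% to 31%: this step lies at the upper edge of that span, within a point of its end. Halved at the median of their reaction energies, -57.5 kcal/mol, these steps show a median of 29% at the saddle points of the more downhill half and of 30% in the other half: within a point of each other: in this class the two halves do not part; this step is of the less downhill half. Three classes computed alike, in the order of their median reaction energies, each with that median and with the median of how far the bonds have come at its saddle points: this step's class, 405 steps: -57.5 kcal/mol, 30%; a transfer of two hydrogens from an amine borane to an imine, 36 steps: -19.1 kcal/mol, 38%; a Nazarov cyclisation, 34 steps: -2.8 kcal/mol, 45%. A next step of this step's class has 2 points to allow for around the class's median: eight of ten or more of its steps keep within that. A basis as small as def2-SVP describes oxidised sulfur poorly. With the geometries unchanged, a better level, ωB97M-V/def2-TZVP, gives this step a barrier of 30.1 kcal/mol and a reaction energy of -43.9 kcal/mol. At ωB97M-V/def2-TZVP the median reaction energy for this step's class would be about -50 kcal/mol in place of -57.5 kcal/mol.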